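To the forecaster, the boron atom with its empty p orbital was the place to start in `COC(=O)C[C:8]1=[CH:7][C@H:4]([B:2](C)C)[CH:5]=[CH:9]1>>COC(=O)C[C:8]1=[CH:9][C@@H:5]([B:2](C)C)[CH:4]=[CH:7]1`. Read across the arrow, the drawing is simple enough. Both sides hold a five-membered carbon ring, and C8 carries a methylene group that leads to the methyl ester. On the left the boron, with its two methyl groups, stands on C4, and C4 is a ring carbon with four single bonds. On the right C5 has that role and carries the boron. B2-C5 forms and B2-C4 breaks, and C4 and C5 are neighbours in the ring. The ring double bonds move as well: C4-C7 and C9-C8 rise to double bonds, while C5-C9 and C8-C7 drop to single bonds.

As drawn, from left to right, this step is a [1,5]-sigmatropic shift of a boryl group around a cyclopentadiene ring. The two sides of this step are mirror images of one molecule, which a drawing without stereo marks does not show: the step is degenerate.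

The forecaster reasoned that the empty orbital could accept electron density from the ring pi system along the whole path. It pictured a transition state with the boron shared between C4 and C5. The forecaster judged that boron would stay bonded to the ring throughout. It mistakenly supposed that the ring carbons should keep nearly the same hybridisation on the way, though as drawn C4 goes from tetrahedral to trigonal and C5 does the reverse. The forecaster concluded that the shift should come easily. The forecaster thought that the saturated methylene link would pass very little of the ester's pull to the ring. It reasoned that the ester group would exert almost no bias, so the transition state should be nearly symmetric, neither early nor late. It expected the breaking bond and the forming bond to be of close to equal length, and both should be stretched well past an ordinary boron-carbon single bond.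

Now the calculation. It finds a transition state with a single imaginary frequency of 285i cm-1. That motion is the boron passing between its two ring carbons: B2-C4 makes up 53% of the stretching of the two forming and breaking bonds in the imaginary mode, and B2-C5 makes up 47% of the stretching of the two forming and breaking bonds in the imaginary mode.

How stretched are the two boron bonds at the top of the path? Take the bond that is lost. The left-hand structure has B2-C4 at 1.62 Å at the reactant end of the path. In the optimised transition state the boron stands with B2-C4 at 1.80 Å at the transition state. The forecast of 2.05 Å for B2-C4 is 0.25 Å longer than the calculated value. Now the new bond, taken from the other side of the arrow. The right-hand structure has B2-C5 at 1.61 Å at the product end of the path. The optimised transition state has B2-C5 at 1.78 Å at the transition state. The forecast of 2.03 Å for B2-C5 is 0.25 Å longer than the calculated value. B2-C5 at the transition state, 1.78 Å, and B2-C4, 1.80 Å, are about the same.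

Lengths are one measure, and bond orders are another way of asking how far the change has gone. The bond orders are of Wiberg's kind, in the IAO basis and the charges are IAO charges, at B3LYP-D3(BJ)/def2-SVP. Around the boron the transition state has B2-C5 with a bond order of 0.53 at the transition state and B2-C4 with a bond order of 0.52. Of the ring bonds drawn double on the right, it has C4-C7 with a bond order of 1.30 and C9-C8 with a bond order of 1.42. Of those drawn double on the left, it has C5-C9 with a bond order of 1.29 and C8-C7 with a bond order of 1.42. Next, the progress of the two boron bonds. B2-C5 has covered 55% of the way to its product bond order, and B2-C4 has covered 47% of the way to its product bond order. The two forming and breaking bonds have made 51% of their change in bond order on average. The blind forecast that the transition state would be central holds: this is a central transition state.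

That leaves the energy, which is what a chemist planning around this compound wants to know. Energies are given in free energy (low modes after Grimme, 1 atm) at ωB97M-V/def2-TZVP//B3LYP-D3(BJ)/def2-SVP in the gas phase, unless something else is named, and a barrier is counted from the minimum at the reactant end of the path. Between the two ends, the calculation has a reaction energy of 0.2 kcal/mol in free energy (low modes after Grimme, 1 atm) between the minima at the two ends of the path at ωB97M-V/def2-TZVP//B3LYP-D3(BJ)/def2-SVP in the gas phase. What does a surrounding medium do to the climb? Going from the gas phase to the SMD (solvation model based on density) continuum model of acetonitrile at B3LYP-D3(BJ)/def2-SVP, in electronic energy, moves the barrier, counted from the reactant at its lowest located minimum, by 0.1 kcal/mol, which counts as about the same. Going from the gas phase to the SMD (solvation model based on density) continuum model of toluene at B3LYP-D3(BJ)/def2-SVP, in electronic energy, moves the barrier, counted from the reactant at its lowest located minimum, by 0.1 kcal/mol, which counts as about the same. And how high is the climb itself, across five methods on the same structures? With the saddle point and the minima on both sides kept as optimised at B3LYP-D3(BJ)/def2-SVP, the barrier in free energy (low modes after Grimme, 1 atm) above the minimum at the reactant end of the path in the gas phase comes to 4.9 kcal/mol at B3LYP-D3(BJ)/def2-SVP, 5.3 kcal/mol at B3LYP/6-31G(d), 2.8 kcal/mol at M06-2X/6-31G(d), 5.0 kcal/mol at ωB97X-D/def2-TZVP and 4.5 kcal/mol at ωB97M-V/def2-TZVP. The blind forecast of 11.5 kcal/mol for the barrier in free energy (low modes after Grimme, 1 atm) above the minimum at the reactant end of the path at ωB97M-V/def2-TZVP//B3LYP-D3(BJ)/def2-SVP in the gas phase lies 7.0 kcal/mol over the calculated value.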